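I start with what is drawn. The diene is `[CH2:2]=[CH:6][C:3](=[CH2:5])F`. Fluorine sits on C3, an inner carbon; C2 and C5 are its methylene ends. The other molecule is `[CH2:1]=[C:9](CO)C(=O)OC`. Its C9 carries a methyl ester group and a hydroxymethyl group, and C1 is a bare methylene end. The product `COC(=O)[C@@:9]1(CO)[CH2:2][CH:6]=[C:3](F)[CH2:5][CH2:1]1` holds a six-membered ring. I commit to the bonds. C2-C9 forms. C5-C1 forms. C6-C3 rises to a double bond. C2-C6, C3-C5 and C9-C1 each drop to a single bond. C9 ends with four carbon neighbours.

What would the climb cost? The forecaster reasoned that the ester group helps the alkene react. It reasoned that building a fully substituted C9 would cost extra energy, and that the hydroxymethyl group would push against the diene. It therefore expected a barrier somewhat above that of a simple acrylate with butadiene. For the reaction energy, the forecaster reasoned that trading two pi bonds for two sigma bonds in a relaxed ring should release much energy. It expected the lost conjugation of ester and alkene, and the packed C9, to trim that release.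

Now I need a convention: barriers are counted from the separated molecules; unless something else is named they are given in electronic energy, in the gas phase, at ωB97M-V/def2-TZVP//B3LYP-D3(BJ)/def2-SVP. From this zero the saddle point shows a 19.0 kcal/mol barrier in electronic energy above the separated molecules at ωB97M-V/def2-TZVP//B3LYP-D3(BJ)/def2-SVP in the gas phase. On the height, the blind forecast of 23.0 kcal/mol for the barrier in electronic energy above the separated molecules at ωB97M-V/def2-TZVP//B3LYP-D3(BJ)/def2-SVP in the gas phase was 4.0 kcal/mol too high. The product side gives a -47.6 kcal/mol reaction energy in electronic energy between the separate, relaxed molecules of the two sides at ωB97M-V/def2-TZVP//B3LYP-D3(BJ)/def2-SVP in the gas phase. The blind forecast of -37.0 kcal/mol for the reaction energy in electronic energy between the separate, relaxed molecules of the two sides at ωB97M-V/def2-TZVP//B3LYP-D3(BJ)/def2-SVP in the gas phase was 10.6 kcal/mol too high.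

Next, the kind of energy. With vibrations at rest included, going from electronic energy to electronic energy with zero-point energy at B3LYP-D3(BJ)/def2-SVP in the gas phase raises the barrier, counted from the separated molecules, by 1.4 kcal/mol. Then the enthalpy: going from electronic energy to enthalpy at B3LYP-D3(BJ)/def2-SVP in the gas phase moves the barrier, counted from the separated molecules, by 0.7 kcal/mol, which counts as about the same. The free energy of activation is what the saddle point has above the chosen starting point in free energy. The harmonic count yields a 33.9 kcal/mol barrier in free energy (harmonic, 1 atm) above the separated molecules at ωB97M-V/def2-TZVP//B3LYP-D3(BJ)/def2-SVP in the gas phase. I change the low modes and the standard state and get a 32.4 kcal/mol barrier in free energy (low modes after Grimme, 1 M) above the separated molecules at ωB97M-V/def2-TZVP//B3LYP-D3(BJ)/def2-SVP in the gas phase.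

Last, the starting point. In free energy the complex of the two molecules as zero leaves a 22.6 kcal/mol barrier in free energy (low modes after Grimme, 1 M) above the complex of the two partners at ωB97M-V/def2-TZVP//B3LYP-D3(BJ)/def2-SVP in the gas phase. Back in electronic energy, from that complex I find a 19.9 kcal/mol barrier in electronic energy above the complex of the two partners at ωB97M-V/def2-TZVP//B3LYP-D3(BJ)/def2-SVP in the gas phase.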